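Let us write the step up and read the bonds off it: `COC(=O)[C:9](/[CH:6]=[N:4]/c1ccccc1Cl)=[N+:5]=[N-:1]>>COC(=O)[c:9]1[cH:6][n:4](-c2ccccc2Cl)[n:1][n:5]1`. The one bond that has to be made is N4-N1, and the drawing shows no bond that has to break outright. In the same step N4-C6 and C9-N5 drop to single bonds and C6-C9 gains double-bond character. The step drawn here, read from left to right, is a ring closure of an alpha-diazoimine to a 1,2,3-triazole.

Look at what each atom carries. C9 holds the methyl ester group and the diazo unit, with N5 attached to C9 and N1 at the end of the unit. N5 has the formal positive charge and N1 the formal negative one. C6 bears a hydrogen and joins C9 to N4, and N4 carries the chlorophenyl group. Once N1 reaches N4, the atoms C9, C6, N4, N1 and N5 make a ring of five, and the product as drawn has no formal charges left.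

We have the saddle point and the minima on both sides optimised at B3LYP-D3(BJ)/def2-SVP in the gas phase, and each of the other levels is a single point on those geometries. How high is the saddle point above the reactant at each level? How far apart do the levels put that barrier? And what reaction energy goes with each?

Barriers are counted from the reactant at its lowest located minimum; unless something else is named they are given in electronic energy, in the gas phase, at B3LYP-D3(BJ)/def2-SVP. Starting from the level of the geometries, the calculation finds a barrier in electronic energy above the reactant at its lowest located minimum at B3LYP-D3(BJ)/def2-SVP in the gas phase that comes to 7.0 kcal/mol. One single point on those geometries brings a barrier in electronic energy above the reactant at its lowest located minimum at M06-2X/6-31G(d)//B3LYP-D3(BJ)/def2-SVP in the gas phase that comes to 11.5 kcal/mol. The next, with another basis set, brings a barrier in electronic energy above the reactant at its lowest located minimum at M06-2X/6-311+G(d,p)//B3LYP-D3(BJ)/def2-SVP in the gas phase that comes to 12.2 kcal/mol. The last single point, with another functional and basis set, gives a barrier in electronic energy above the reactant at its lowest located minimum at ωB97X-D/def2-TZVP//B3LYP-D3(BJ)/def2-SVP in the gas phase that comes to 10.9 kcal/mol.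

Now we turn to the two ends of the step, product against reactant. The level of the geometries assigns it a -12.5 kcal/mol reaction energy in electronic energy between the separate, relaxed molecules of the two sides at B3LYP-D3(BJ)/def2-SVP in the gas phase. In the same order we then write down a -16.5 kcal/mol reaction energy in electronic energy between the separate, relaxed molecules of the two sides at M06-2X/6-31G(d)//B3LYP-D3(BJ)/def2-SVP in the gas phase. Next on the board stands a -14.1 kcal/mol reaction energy in electronic energy between the separate, relaxed molecules of the two sides at M06-2X/6-311+G(d,p)//B3LYP-D3(BJ)/def2-SVP in the gas phase. The last entry is a -15.5 kcal/mol reaction energy in electronic energy between the separate, relaxed molecules of the two sides at ωB97X-D/def2-TZVP//B3LYP-D3(BJ)/def2-SVP in the gas phase.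

That leaves the shifts of the barrier, level by level, in the same order. For the first single point, going from B3LYP-D3(BJ)/def2-SVP to M06-2X/6-31G(d)//B3LYP-D3(BJ)/def2-SVP, in electronic energy in the gas phase, raises the barrier, counted from the reactant at its lowest located minimum, by 4.5 kcal/mol. For the second, going from B3LYP-D3(BJ)/def2-SVP to M06-2X/6-311+G(d,p)//B3LYP-D3(BJ)/def2-SVP, in electronic energy in the gas phase, raises the barrier, counted from the reactant at its lowest located minimum, by 5.2 kcal/mol. And for the third, going from B3LYP-D3(BJ)/def2-SVP to ωB97X-D/def2-TZVP//B3LYP-D3(BJ)/def2-SVP, in electronic energy in the gas phase, raises the barrier, counted from the reactant at its lowest located minimum, by 3.9 kcal/mol.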